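The question: which bonds change in this rearrangement of an open-chain oxime, how high is its barrier, and what does that barrier say for a next step of its kind? The drawing `[H]/N=C/[C:6](=C)/[CH:8]=[N:2]/O>>[H]/N=C/[C:6](=C)/[N+:2](O)=[C-:8]/[H]` puts a hydroxyl group on N2, one hydrogen on C8, and a methylene end and an imine carbon on C6. The bonds that change in this step: a carbon-nitrogen bond forms and a carbon-carbon bond breaks; the members of its class, steps that start from one molecule, drawn from two public data sets and recomputed here, share this pattern. Of a structure only the changing bonds, and which of them have an atom in common, decide on membership; 10 non-hydrogen atoms is the largest member's size. The reactant is a neutral, branched chain: C6 is an alkene carbon, and its two single bonds lead to the imine carbon, which ends in a hydrogen on nitrogen, and to C8, the carbon of the oxime group. C8 and N2 are joined by a carbon-nitrogen double bond, and N2 stands one atom away from C6. C6-N2 forms and C6-C8 breaks, and the two bonds share C6, so C6 with its methylene end and its imine arm passes from C8 to N2. The product has N2 bonded to C6, to its hydroxyl group and by a double bond to C8, with a formal positive charge on N2. C8 now has two neighbours, N2 and its hydrogen, and a formal negative charge. Geometries from B3LYP-D3(BJ)/def2-SVP; on them electronic energies in the gas phase, barriers from the minimum at the reactant end of the path. This step's barrier reads 92.0 kcal/mol at B3LYP-D3(BJ)/def2-SVP and 90.7 kcal/mol at ωB97M-V/def2-TZVP, a move by -1.3 kcal/mol. Over 297 steps of the class, computed alike, that change has a median of -1.9 kcal/mol; its middle eight tenths run from -5.2 kcal/mol to +5.7 kcal/mol: this step lies inside that span. A median move of -1.9 kcal/mol is less than the scatter around it: the allowance counts for more than the median; for a next step computed alike expect the barrier at ωB97M-V/def2-TZVP within 7.6 kcal/mol of its barrier at B3LYP-D3(BJ)/def2-SVP plus the class's median: in the class itself that held for eight of ten or more of the steps. This step's own two misses: 1.3 kcal/mol with nothing added, 0.6 kcal/mol with the median added (90.1 kcal/mol against 90.7 kcal/mol); the second is within the allowance. This step is itself among the 297 steps counted.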